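A forecaster given this step could see the drawn molecules, the bonds that change and the level of the calculation, and could see no computed number at all. The reaction as drawn is `COC(=O)[c:8]1c(=O)o[cH:6][cH:5][cH:9]1.C[CH:7]=[CH2:1]>>COC(=O)[C@@:8]12C(=O)O[C@@H:6]([CH:5]=[CH:9]1)[C@H:7](C)[CH2:1]2`. The step drawn here, read from left to right, is a Diels-Alder reaction of a 2-pyrone with an alkene. Partner A is `COC(=O)[c:8]1[cH:9][cH:5][cH:6]oc1=O`, which bears C5, C6, C8 and C9, and partner B is `[CH2:1]=[CH:7]C`, which bears C1 and C7.

The drawing can be read plainly. Partner A is a ring with a carbonyl group next to the ring oxygen. The ester group stands on C8, the ring carbon beside that carbonyl, and C6 is the ring carbon bonded to the ring oxygen. Partner B carries its methyl group on C7 and ends in the methylene carbon C1. Two bonds form, C8-C1 and C6-C7, and the product is bicyclic, with C8 as a quaternary carbon that holds the ester group. In the drawing C9-C5 rises to a double bond, while C8-C9, C5-C6 and C1-C7 drop to single bonds.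

The forecaster reasoned that partner A would have to surrender the stabilisation of its ring at the transition state. It thought the ester group on C8 would only partly make up for that. The forecaster judged propene to be a weak partner, with the methyl group on C7 in the less favourable orientation. The barrier was expected to stand above that of a simple diene with ethylene, and the forecaster reasoned that counting from the complex of the two partners would add the binding lost on leaving it. The forecaster expected C8-C1 to be the shorter of the two new bonds at the transition state because the bare end C1 should come in freely. It expected the methyl group on C7 to slow the approach to C6, so that C6-C7 would be clearly the longer. The forecaster pictured a central transition state.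

In the calculation, the path has a single stage, and the saddle point on it has a single imaginary frequency of 496i cm-1. At the methylene end of partner B the optimised structure shows C8-C1 measuring 2.27 Å at the transition state; the forecast of 2.16 Å for C8-C1 is 0.11 Å shorter than the calculated value and counts as a hit. The bond from the methyl-bearing carbon shows C6-C7 measuring 2.14 Å. The forecast of 2.38 Å for C6-C7 is 0.24 Å longer than the calculated value. C6-C7 at the transition state, 2.14 Å, is shorter than C8-C1, 2.27 Å. The blind forecast that C8-C1 would be the shorter new bond and C6-C7 the longer does not hold. The finished molecule has C8-C1 measuring 1.57 Å at the product end of the path and C6-C7 measuring 1.55 Å.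

How far has the bonding come at the saddle point? The charges are IAO charges and the bond orders are of Wiberg's kind, in the IAO basis, at B3LYP-D3(BJ)/def2-SVP. The two forming bonds carry a C8-C1 bond order of 0.35 at the transition state and a C6-C7 bond order of 0.41. The ring of partner A shows a C9-C5 bond order of 1.52, a C8-C9 bond order of 1.31 and a C5-C6 bond order of 1.32. In partner B the calculation has a C1-C7 bond order of 1.47. C8-C1 has covered 36% of the way to its product bond order, and C6-C7 has covered 42% of the way to its product bond order. The two forming bonds have made 39% of their change in bond order on average. The blind forecast that the transition state would be central does not hold: the saddle point is early.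

Charge moves between the molecules as well: partner A has taken up 0.09 e of charge at the transition state, and partner B has given up 0.09 e of charge at the transition state. The methylene carbon C1 carries -0.31 e on C1 at the reactant end of the path and -0.25 e on C1 at the transition state.

For the energies, the level is ωB97M-V/def2-TZVP//B3LYP-D3(BJ)/def2-SVP in the gas phase, the energies are given in electronic energy and a barrier is counted from the complex of the two partners, unless something else is named. Over the whole step the calculation finds a -27.1 kcal/mol reaction energy between the minima at the two ends of the path, in electronic energy at ωB97M-V/def2-TZVP//B3LYP-D3(BJ)/def2-SVP in the gas phase. What does reaching the saddle point cost each partner? The electronic distortion energy of partner B at B3LYP-D3(BJ)/def2-SVP in the gas phase, 11.7 kcal/mol, is smaller than that of partner A, 22.8 kcal/mol. The 22.8 kcal/mol of electronic energy to distort partner A, the 11.7 kcal/mol of electronic energy to distort partner B and the electronic interaction energy of -18.7 kcal/mol between them add up to the barrier of 15.8 kcal/mol in electronic energy above the separated molecules at B3LYP-D3(BJ)/def2-SVP in the gas phase. For the step itself the calculation arrives at a 24.8 kcal/mol barrier above the complex of the two partners, in electronic energy at ωB97M-V/def2-TZVP//B3LYP-D3(BJ)/def2-SVP in the gas phase. The blind forecast of 27.0 kcal/mol for the barrier in electronic energy above the complex of the two partners at ωB97M-V/def2-TZVP//B3LYP-D3(BJ)/def2-SVP in the gas phase lies 2.2 kcal/mol over the calculated value.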